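What could the forecaster see, and what could it not? It had the structures, the bonds that change, the level and the medium, and it had no number of the calculation. The step as drawn is `FC(F)(F)/[CH:9]=[CH:7]/COC/[CH:3]=[CH:2]/[C:6](Cl)=[CH2:1]>>FC(F)(F)[C@H:9]1[CH2:1][C:6](Cl)=[CH:2][C@H:3]2COC[C@@H:7]21`. As drawn, from left to right, this step is an intramolecular Diels-Alder reaction.

What does the drawing settle by itself? C1, C6, C2 and C3 make a chain of four carbons, with double bonds at C1-C6 and C2-C3 and the chlorine on C6. C7 and C9 share a second kind of double bond, with the trifluoromethyl group on C9. A tether of carbon, oxygen and carbon joins C3 to C7. Two bonds form, C1-C9 and C3-C7. The drawn product holds a five-membered ring through the oxygen and a six-membered ring of carbon, and the path in question has a trans ring fusion.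

What the drawing leaves open is the height of the barrier, the lengths of the two forming bonds and the look of the transition state. The forecaster reasoned that the trifluoromethyl group would draw electron density from the alkene and help the reaction. It thought that the chlorine on C6 would deplete the diene slightly, so the help should stay moderate. It expected a cost for twisting the diene into a reactive arrangement and folding the tether. A trans fusion across so short a tether should add to that cost. The forecaster concluded that these items would fix the height of the barrier.

For the lengths, the forecaster reasoned that the short tether would enforce the approach, so C3-C7 should be the shorter forming bond. It expected C1-C9 to stay longer, since C9 would have to reach with its trifluoromethyl group toward the end of the diene. It pictured partially formed bonds and judged the transition state to be central.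

Each of these claims needs a number, and a number needs its terms. Those terms come here: the setting, unless another is named: electronic energy, ωB97M-V/def2-TZVP//B3LYP-D3(BJ)/def2-SVP, the gas phase, with a barrier measured from the reactant at its lowest located minimum. How high is the climb? The calculation gives a 27.0 kcal/mol barrier above the reactant at its lowest located minimum, in electronic energy at ωB97M-V/def2-TZVP//B3LYP-D3(BJ)/def2-SVP in the gas phase. The blind forecast of 24.0 kcal/mol for the barrier in electronic energy above the reactant at its lowest located minimum at ωB97M-V/def2-TZVP//B3LYP-D3(BJ)/def2-SVP in the gas phase proved 3.0 kcal/mol too low. The other end of the path brings a -39.1 kcal/mol reaction energy between the reactant and the product, each at its lowest located minimum, in electronic energy at ωB97M-V/def2-TZVP//B3LYP-D3(BJ)/def2-SVP in the gas phase.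

Is the structure at the top a genuine saddle point, and does anything stand between reactant and product? The optimised structure has a single imaginary frequency of 413i cm-1, and the path has a single stage. Which motion belongs to that mode? C1-C9 makes up 55% of the stretching of the two forming bonds in the imaginary mode, and C3-C7 makes up 45% of the stretching of the two forming bonds in the imaginary mode.

Now the distances, each with its yardstick. The path closes with a C1-C9 distance of 1.55 Å at the product end of the path. At the saddle point, the computed structure has a C1-C9 distance of 2.36 Å at the transition state. The forecast of 2.38 Å for C1-C9 proved 0.02 Å too long, which counts as a hit.

The bond through the tether needs the same two readings. Its product value is a C3-C7 distance of 1.53 Å at the product end of the path. The saddle point has a C3-C7 distance of 2.18 Å at the transition state. The forecast of 2.14 Å for C3-C7 proved 0.04 Å too short, which counts as a hit. Side by side, C1-C9 at the transition state, 2.36 Å, is longer than C3-C7, 2.18 Å.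

A distance leaves open how much bond exists between two carbons, and a second measure has to be defined. Here it is: by bond order is meant the Wiberg bond order in the IAO basis, by charge the IAO charge, at B3LYP-D3(BJ)/def2-SVP. How much bond stands at the saddle point? The calculation has a C1-C9 bond order of 0.32 at the transition state and a C3-C7 bond order of 0.34.

The drawing also demands changes in the old skeleton: C6-C2 rises to a double bond, while C1-C6, C2-C3 and C9-C7 each drop to a single bond. What do these bonds show at the saddle point? The new double bond has a C6-C2 bond order of 1.33. The three old double bonds have a C1-C6 bond order of 1.52, a C2-C3 bond order of 1.49 and a C9-C7 bond order of 1.50.

Bond orders mean little until they are set against the product. C1-C9 has covered 32% of the way to its product bond order at the transition state, and C3-C7 has covered 34% of the way to its product bond order. On average the two forming bonds stand at 33% of their change in bond order. C3-C7 and C1-C9 are about equally far along at the transition state. That leaves the look of the saddle point itself. The blind forecast that the transition state would be central does not hold: the transition state is early.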